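`Cl[C:2]#[N+:3][O-:9].O=C1CCC[CH:6]=[C:7]1F`

The bonds of this step change in a ring of five reacting atoms: C2, N3 and O9 from one molecule, C6 and C7 from the other. The first molecule is `Cl[C:2]#[N+:3][O-:9]`. Its backbone runs from C2 through N3 to O9: C2 carries a chlorine atom and is triply bonded to N3, N3 carries a formal positive charge, and O9, the terminal oxygen, carries a formal negative charge. The second molecule is the ketone `O=C1CCC[CH:6]=[C:7]1F`. Its carbocyclic ring has six members: the carbonyl carbon, three methylene carbons and the two carbons of the ring's one carbon-carbon double bond. Of those two, C7 is joined to the carbonyl carbon and bears a fluorine atom, while C6 bears one hydrogen and is joined to a methylene carbon.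

Two bonds form in this step: C2-C7 and O9-C6. In the same step, C7-C6 drops to a single bond, and C2-N3 goes from the triple bond drawn in the reactant to a double bond. The product is the bicyclic ketone `O=C1CCC[C@H:6]2[O:9][N:3]=[C:2](Cl)[C@@:7]12F`. A five-membered ring containing carbon, nitrogen and oxygen now shares an edge with the original six-membered ring. The chlorine atom remains on C2, which is now a ring carbon. The fluorine atom remains on C7, now a ring-fusion carbon that still stands beside the carbonyl carbon. C6, the other ring-fusion carbon, keeps its hydrogen and its methylene neighbour. The ketone carbonyl group is drawn unchanged, and C6 and C7 are both drawn as stereocentres.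

A card of this reaction's class is counted over 51 reactions that we have computed ourselves, each with a path that joins its two ends; each is, as drawn, a 1,3-dipolar cycloaddition of a nitrile oxide to an alkene; all of them pair a nitrile oxide with a cyclic enone, and vary in the group on the nitrile oxide's carbon and in the group on the double-bond carbon beside the carbonyl carbon of the cyclohexenone. The level is ωB97M-V/def2-TZVP//B3LYP-D3(BJ)/def2-SVP in the gas phase, the energies are electronic, and a barrier counts from the separated molecules. On the card the middle eight tenths of the barriers run from 8.6 kcal/mol to 14.5 kcal/mol, around a median of 12.2 kcal/mol. With each member left out in turn, the median of the others misses its barrier by 2.0 kcal/mol on the mean and comes within two kcal/mol for 57% of them. For this reaction the estimate, the median of the other members, is 12.2 kcal/mol. Calculated, the barrier is 8.7 kcal/mol. That lies at the lower edge of the span of the card's middle eight tenths. At 3.5 kcal/mol too high, the estimate's miss is larger than the card's mean error of 2.0 kcal/mol. At the saddle point, C2-C7 measures 2.12 Å to 2.28 Å in eight of ten of the card's reactions, 2.21 Å by the card's estimate and 2.27 Å in the calculation; O9-C6 measures 2.20 Å to 2.56 Å in eight of ten of the card's reactions, 2.33 Å by the card's estimate and 2.27 Å in the calculation. By how far its bonds have changed, this is an early transition state.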